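The bonds that change are set out in this step: `[Rh+2:4]<-1<-2<-3<-4(<-[n:1]5c(nc6ccsc6c5-c5cccn[cH:5]5)CS(=O)(=O)c5cccc(Cl)c5)(<-[cH]5[cH-]1[cH]2[cH]4[cH]35)[O:6]C(C(C)(C)C)=[O:2]>>[Rh+2:4]<-1<-2<-3<-45(<-[cH]6[cH]4[cH]1[cH]3[cH-]26)(<-[O:6]=C(C(C)(C)C)[OH:2])<-[n:1]1c(-c2[c:5]5nccc2)c2c(ccs2)nc1CS(=O)(=O)c1cc(ccc1)Cl` As drawn, Rh4-C5 and H5-O2 form, and C5-H5 breaks. In kind, the step is a metalation of an aromatic carbon by rhodium, with the proton passed to a bound carboxylate. In the starting complex Rh4 carries cyclopentadienyl and pivalate. A neural network potential named OrbMol v2 produced both energies and geometries.

Reading the drawing further, N1 also sits on the metal, and it belongs to a pyrimidine ring fused to a thiophene. The carbon on one side of N1 carries a pyridine ring, and C5 lies in that pyridine, between its ring nitrogen and the carbon that makes the link. The carbon on the other side of N1 carries a methylene group, which leads to a sulfone with a chlorophenyl ring. Once C5 sits on Rh4, a chelate ring runs through Rh4, N1, the linking carbons and C5. The pivalate takes the former H5 on O2 and stays on the metal through O6, leaving a pivalic acid on Rh4 in the product.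

The drawing leaves several questions open. How far has each bond moved at the saddle point? Does H5 travel in line between C5 and O2? Does O6 stay firmly on Rh4 while C5 arrives? How does the new carbon sit around the metal? What does the step cost in energy?

Begin with the metal and the carbon. Rh4-C5 moves from 2.80 Å in the reactant form to 2.24 Å in the transition state and to 2.00 Å in the product form. Now follow the hydrogen from carbon to oxygen. C5-H5 goes from 1.08 Å in the reactant form to 1.25 Å in the transition state. H5-O2 runs from 1.48 Å in the transition structure to 0.97 Å in the product form. The angle C5-H5-O2 measures 157° at the saddle. Turn next to the other atoms on the metal. At the saddle point Rh4-O6 measures 2.05 Å; it is 2.01 Å in the reactant form and 2.12 Å in the product form. The angle N1-Rh4-C5 is 77° in the transition structure and 79° in the product form. At the transition state the angle O6-Rh4-C5 comes to 104°.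

The energies need their frame first. The system is a singly charged cation, treated without a counterion. OrbMol v2 was fitted to ωB97M-V/def2-TZVPD; a small network taught at this level on like steps corrected the electronic energies. The start is the form with one arm of the carboxylate free, and the cost of reaching it from the chelate is left out. Barriers count from the starting minimum, in gas-phase electronic energy. The calculation gives an activation barrier of 4.7 kcal/mol. The path began from a single initial conformer. The end lies 24.4 kcal/mol below the start, and the same profile gives 29.1 kcal/mol for the reverse step. Electronic energies contain no zero-point energy, while a hydrogen moves in this step. Just this one step of the cycle was computed.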